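`CS(=O)(=O)[N:1]=[N+:7]=[N-:4].CC[C:6]#[CH:8]`

Look at the drawn structures first. The azide `CS(=O)(=O)[N:1]=[N+:7]=[N-:4]` carries a methylsulfonyl group on N1, and the alkyne carbon C8 carries a hydrogen in both reactions. The one change sits on the other alkyne carbon, C6, which bears either an ethyl group or a dimethoxyboryl group. The ethyl member runs `CS(=O)(=O)[N:1]=[N+:7]=[N-:4].CC[C:6]#[CH:8]>>CC[c:6]1[n:1](S(C)(=O)=O)[n:7][n:4][cH:8]1`, and the dimethoxyboryl member runs `CS(=O)(=O)[N:1]=[N+:7]=[N-:4].COB(OC)[C:6]#[CH:8]>>COB(OC)[c:6]1[n:1](S(C)(=O)=O)[n:7][n:4][cH:8]1`. In both drawings N1-C6 forms and N4-C8 forms. The varied group therefore sits directly on an atom that gains a bond. Each product has a five-membered ring.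

The forecaster pictured the ethyl group as a weak donor with nothing to offer C6. It reasoned that the empty orbital on boron would conjugate with the alkyne. It thought that this orbital would stabilise the negative charge it pictured on C6. The forecaster expected the dimethoxyboryl alkyne to have the lower barrier, and it guessed a figure for the gap.

Unless the sentence names something else, read every energy as electronic energy at ωB97M-V/def2-TZVP on geometries from B3LYP-D3(BJ)/def2-SVP in the gas phase and every barrier as measured from the separated molecules. The blind forecast that the dimethoxyboryl member would have the lower barrier holds: the barrier in electronic energy above the separated molecules at ωB97M-V/def2-TZVP//B3LYP-D3(BJ)/def2-SVP in the gas phase for the dimethoxyboryl member, 15.6 kcal/mol, is lower than that for the ethyl member, 18.5 kcal/mol. On the size of the gap, the blind forecast of 4.0 kcal/mol for the gap by which the dimethoxyboryl member would lie below the other, both barriers taken in electronic energy above the separated molecules at ωB97M-V/def2-TZVP//B3LYP-D3(BJ)/def2-SVP in the gas phase, came out 1.1 kcal/mol too large, which counts as a hit. In the calculation, the barrier in electronic energy above the separated molecules at ωB97M-V/def2-TZVP//B3LYP-D3(BJ)/def2-SVP in the gas phase of the ethyl member lies 2.9 kcal/mol above that of the dimethoxyboryl member.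

Now for the two transition states. The charges are IAO charges and the bond orders are of Wiberg's kind, in the IAO basis, at B3LYP-D3(BJ)/def2-SVP. The transition state is early in both members. The two members are about the same in the mean share of their change in bond order that the two forming bonds have made and the charge on N4, all at the transition state.

Start at C6, the carbon that carries the changed group: the charge on C6 at the transition state of the ethyl member, 0.04 e, is more positive than that at the transition state of the dimethoxyboryl member, -0.10 e. At the other end of N1-C6, the charge on N1 at the transition state of the ethyl member, -0.49 e, is more negative than that at the transition state of the dimethoxyboryl member, -0.46 e. For how evenly the bonds change, the synchronicity at the transition state of the dimethoxyboryl member, 0.77, is smaller than that at the transition state of the ethyl member, 0.84.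

At the end of the step, with the ring closed, the reaction energy in electronic energy between the separate, relaxed molecules of the two sides at ωB97M-V/def2-TZVP//B3LYP-D3(BJ)/def2-SVP in the gas phase for the ethyl member, -66.2 kcal/mol, is lower than that for the dimethoxyboryl member, -63.7 kcal/mol. The barriers have a second reading in the calculation, where the barrier in electronic energy above the separated molecules at B3LYP-D3(BJ)/def2-SVP in the gas phase for the ethyl member, 12.1 kcal/mol, is higher than that for the dimethoxyboryl member, 6.7 kcal/mol.

Back at the transition state, C8 is the alkyne end that meets N4: the charge on C8 at the transition state of the ethyl member, -0.24 e, is more negative than that at the transition state of the dimethoxyboryl member, -0.18 e. Does the charge on C8 at the transition state go along with the barrier in this pair?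

In this pair the lower barrier in electronic energy above the separated molecules at ωB97M-V/def2-TZVP//B3LYP-D3(BJ)/def2-SVP in the gas phase goes with the less negative charge on C8 at the transition state.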